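`C[C:3](C)=[CH:9][CH2:7][O:2][S@:1](=O)C1CC1>>C[C:3](C)([CH:9]=[CH2:7])[S:1](=O)(C1CC1)=[O:2]`

`CC(C)(C)[S@:1](=O)[O:2][CH2:7][CH:9]=[C:3](C)C>>CC(C)(C)[S:1](=O)([C:3](C)(C)[CH:9]=[CH2:7])=[O:2]`

Each of the two reactions drawn here, read from left to right, is a [2,3] rearrangement of an allyl sulfinate to an allyl sulfone.

The single change between the two structures is the group on S1: a three-membered carbon ring in the cyclopropyl member, a quaternary carbon bearing three methyl groups in the tert-butyl member. Everything else in the two reactants is alike. S1 carries the varied group, a terminal oxygen and O2. O2 is bonded to the methylene carbon C7, C7 to C9, and C9 by a double bond to C3, which bears two methyl groups. In both reactions C3-S1 forms and C7-O2 breaks. C3-C9 drops to a single bond, C9-C7 rises to a double bond, and O2-S1 rises to a double bond. The varied group stands directly on S1, one of the two atoms of the new bond, and its own bond to S1 stays intact in both reactions. Each product is a sulfone, in which S1 holds the varied group, two oxygens and C3. In each, C3 holds the two methyl groups and C9, and C7 is a terminal methylene of the vinyl group.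

The geometries come from B3LYP-D3(BJ)/def2-SVP for both kinds of energy, the harmonic frequencies from the same level; gaps of 1.0 kcal/mol or less are left uncalled; the barriers are given at B3LYP-D3(BJ)/def2-SVP, in the gas phase, all of them; both members' barriers are counted from the reactant at its lowest located minimum; 298.15 K and 1 atm, ideal gas, are the conditions of the free energies.

For the cyclopropyl member the barrier in electronic energy is 32.1 kcal/mol, for the tert-butyl member it is 31.2 kcal/mol, a gap of 0.9 kcal/mol: too close to call.

In free energy, the cyclopropyl member has a barrier of 32.7 kcal/mol and the tert-butyl member one of 30.8 kcal/mol, a gap of 1.9 kcal/mol with the tert-butyl member as the lower.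

The change from electronic energy to free energy moves the cyclopropyl member's barrier by +0.6 kcal/mol and the tert-butyl member's by -0.4 kcal/mol; with its sign, as the tert-butyl member's barrier less the cyclopropyl member's, the gap reads -0.9 kcal/mol and then -1.9 kcal/mol: a move of 1.0 kcal/mol.

Taking the counted pairs of the class together, 97 pairs of 65 reactions, a single barrier moves by a median of 0.5 kcal/mol, the gap of a pair by a median of 0.7 kcal/mol, signs left aside; eight of ten gaps stay within 1.4 kcal/mol; the order that is called in electronic energy, in 66 pairs, stands in free energy in 44, is turned round in none and is too close to call in 22; this pair is among those counted.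

When a further pair of the class is taken up, the gap in electronic energy stands for the gap in free energy, give or take 1.4 kcal/mol in eight cases of ten; the barriers themselves move no further in this class: 0.5 kcal/mol in the median against 0.7 kcal/mol; how true the harmonic treatment is lies outside these numbers.

With 1.0 kcal/mol, the move of this pair's gap lies within the allowance of 1.4 kcal/mol; the order of the two is too close to call in electronic energy and called in free energy, with the tert-butyl member the lower.

How often such an estimate holds was counted on some computed cases of the class; for further cases it may hold less often.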